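Student: How high is the barrier of this addition, and what happens to that number when the level of theory is changed?

Start with the two molecules as drawn. In `[NH2:4][C-:8]=[N+:10]=[O:7]` the carbon C8 carries a formal negative charge; on one side it holds the amino nitrogen N4 with the hydrogen H4, on the other side it is doubly bonded to the positively charged N10, which in turn bears the oxygen O7. In `C[CH:6]=[O:2]` the carbonyl carbon C6 holds a methyl group, a hydrogen and the oxygen O2. The product is `[H]/[N:4]=[C:8](\[N:10]=[O:7])[CH:6](C)[OH:2]`. Reading across, C6-C8 forms and O2-H4 forms, while N4-H4 breaks. In the drawing C8-N4 rises to a double bond, and both C8-N10 and C6-O2 become single bonds. At the saddle point five of the named atoms form a ring, and a bond that changes lies outside that ring.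

The saddle point and the minima on both sides of it were optimised at B3LYP-D3(BJ)/def2-SVP; every other level is a single point on those structures. Before any energy, the convention: energies are given in electronic energy at B3LYP-D3(BJ)/def2-SVP in the gas phase, unless something else is named, and a barrier is counted from the separated molecules. What does each change of level do to the barrier, and by how much?

Take the three other levels one at a time, beginning with the shifts. In the calculation, going from B3LYP-D3(BJ)/def2-SVP to B3LYP/def2-SVP//B3LYP-D3(BJ)/def2-SVP, in electronic energy in the gas phase, raises the barrier, counted from the separated molecules, by 4.7 kcal/mol. For the next level, going from B3LYP-D3(BJ)/def2-SVP to M06-2X/def2-TZVP//B3LYP-D3(BJ)/def2-SVP, in electronic energy in the gas phase, raises the barrier, counted from the separated molecules, by 5.5 kcal/mol. For the remaining level, going from B3LYP-D3(BJ)/def2-SVP to ωB97M-V/def2-TZVP//B3LYP-D3(BJ)/def2-SVP, in electronic energy in the gas phase, raises the barrier, counted from the separated molecules, by 2.4 kcal/mol.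

Now the barriers themselves, in the same order. The geometry's own level yields a 15.9 kcal/mol barrier in electronic energy above the separated molecules at B3LYP-D3(BJ)/def2-SVP in the gas phase. The single point that comes next has a 20.6 kcal/mol barrier in electronic energy above the separated molecules at B3LYP/def2-SVP//B3LYP-D3(BJ)/def2-SVP in the gas phase. Then there is a 21.3 kcal/mol barrier in electronic energy above the separated molecules at M06-2X/def2-TZVP//B3LYP-D3(BJ)/def2-SVP in the gas phase. The computed series closes with an 18.2 kcal/mol barrier in electronic energy above the separated molecules at ωB97M-V/def2-TZVP//B3LYP-D3(BJ)/def2-SVP in the gas phase.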